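`[CH:5]#[N+:9][O-:4].O=C(c1ccco1)[CH:3]=[CH2:2]>>O=C(c1ccco1)[C@H:3]1[CH:5]=[N:9][O:4][CH2:2]1`

`Br[C:5]#[N+:9][O-:4].O=C(c1ccco1)[CH:3]=[CH2:2]>>O=C(c1ccco1)[C@H:3]1[C:5](Br)=[N:9][O:4][CH2:2]1`

The two reactions shown share their class: either one, taken from left to right as drawn, is a 1,3-dipolar cycloaddition of a nitrile oxide to an alkene.

One group separates the two drawings: C5 carries a hydrogen atom in the hydrogen member and a bromine atom in the bromo member. The left-hand side of each reaction holds two separate molecules. One is the nitrile oxide, a chain of C5, N9 and O4 with a triple bond between C5 and N9, a formal positive charge on N9 and a formal negative charge on O4. The other, drawn alike in both members, is an alkene with a double bond between C3 and C2: C2 is a methylene end, and C3 bears a carbonyl group attached to a furan ring. The right-hand side of each reaction holds one molecule, with a ring of five atoms: C5, N9, O4, C2 and C3. Two new bonds appear there, C5-C3 and O4-C2. The triple bond C5-N9 is now a double bond, C3-C2 drops to a single bond, and the formal charges on N9 and O4 are gone. On both sides, the changed group sits directly on C5, one of the atoms whose bonds change.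

Both reaction energies are defined alike: the difference between the separate, relaxed molecules of the two sides, with the left-hand side subtracted; in the solvent model no structure is relaxed again: reactants and products stand as optimised in the gas phase; the reaction energies compared are electronic ones, from the single level B3LYP-D3(BJ)/def2-SVP; which member has the lower, that is the more negative, reaction energy is said only for differences above 1.0 kcal/mol.

The hydrogen member has a reaction energy of -40.7 kcal/mol in the gas phase, the bromo member one of -48.3 kcal/mol: the bromo member is lower in reaction energy by 7.6 kcal/mol.

The hydrogen member's reaction energy in a conductor-like polarizable continuum model of toluene amounts to -40.6 kcal/mol, the bromo member's to -48.3 kcal/mol; the difference comes to 7.7 kcal/mol, and the lower value belongs to the bromo member.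

The difference, the bromo member's reaction energy less the hydrogen member's, is itself a reaction energy: that of a formal exchange, the bromo member's reaction run forwards and the hydrogen member's run backwards.

As the medium changes, the hydrogen member's reaction energy shifts by +0.1 kcal/mol, the bromo member's by 0.0 kcal/mol; that takes the difference from -7.6 kcal/mol to -7.7 kcal/mol: a change of 0.1 kcal/mol.

For 865 pairs from 961 reactions of the class, the median sizes are 0.4 kcal/mol for the shift of a reaction energy and 0.3 kcal/mol for the change of a difference; in eight pairs out of ten the change stays at 0.7 kcal/mol or less; of 624 pairs with a lower member in the gas phase, that member is still the lower in the conductor-like model of toluene in 589, the other one in none, and the call is too close in 35; this pair is part of that count.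

On a further pair from this class, the difference in the gas phase is kept as the estimate in the conductor-like model of toluene, with 0.7 kcal/mol either way covering eight cases out of ten; the ranking is kept in 589 of 624 ranked pairs; single reaction energies are shifted more, but less than twice as much: 0.4 kcal/mol against 0.3 kcal/mol in the median; whether the continuum model is right in itself, these counts do not say.

Carried over unchanged, this pair's difference would be off by 0.1 kcal/mol, within the 0.7 kcal/mol allowed; the bromo member stays the lower member, in the gas phase and in the conductor-like model of toluene.

How often such an estimate holds was counted on some computed cases of the class; for further cases it may hold less often.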